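Which bonds are new, which are gone, and what does the calculation give for the step `CC(=O)[N-:8][N+:2](C)=[CH2:4].C/[CH:5]=[CH:7]/[N+](=O)[O-]>>CC(=O)[N:8]1[N:2](C)[CH2:4][C@@H:5](C)[C@@H:7]1[N+](=O)[O-]`? At the reacting atoms of `[CH2:4]=[N+:2](C)[N-:8]C(C)=O`, N8 carries an acetyl group and a formal negative charge, N2 carries a methyl group and a formal positive charge, and C4 is a methylene end joined to N2 by a double bond. In `C/[CH:5]=[CH:7]/[N+](=O)[O-]`, drawn as the trans alkene, C5 carries a methyl group and C7 a nitro group, with a double bond between C5 and C7. The step drawn here, read from left to right, is a 1,3-dipolar cycloaddition of an azomethine imine to an alkene. On the product side stands one molecule, `CC(=O)[N:8]1[C@@H:7]([N+](=O)[O-])[C@H:5](C)[CH2:4][N:2]1C`. Two bonds form: C4-C5 is a new bond, and N8-C7 is a new bond. C4-N2 drops to a single bond, and C5-C7 drops to a single bond. N2 and N8 carry no formal charge in the product. The product's ring has five members. That ring closes through N8, N2, C4, C5 and C7. C5 and C7 are stereocentres in the drawing, each with one hydrogen. The energies are electronic, in the gas phase; the geometries come from B3LYP-D3(BJ)/def2-SVP and stay the same at both levels; a reaction energy is the difference between the separate, relaxed molecules of the two sides. For this step the calculation gives a reaction energy of -44.8 kcal/mol at M06-2X/def2-TZVP and of -47.7 kcal/mol at ωB97M-V/def2-TZVP, a shift of -2.9 kcal/mol. Over 238 counted steps of this class, shifts run from -3.4 kcal/mol to -2.3 kcal/mol in eight cases of ten, with a median of -2.9 kcal/mol; this step, one of those counted, lies inside that span. With a further step of this class in hand, its reaction energy at M06-2X/def2-TZVP less 2.9 kcal/mol stands for the one at ωB97M-V/def2-TZVP, usually to within 0.6 kcal/mol, that span's farthest reach from its median; what the margin covers is the shift's spread among the counted steps, not the error of either level. On this step -44.8 kcal/mol less 2.9 kcal/mol gives -47.7 kcal/mol, which is the value computed at ωB97M-V/def2-TZVP to the tenth.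

How often such an estimate holds was counted on some computed cases of the class; for further cases it may hold less often.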